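The ring of reacting atoms at the saddle point has five members, and the step that closes it is `Clc1ccccc1[N:7]=[N+:2]=[N-:6].O=C(C(F)(F)F)[CH:3]=[CH2:4]>>O=C(C(F)(F)F)[C@@H:3]1[N:7](c2ccccc2Cl)[N:2]=[N:6][CH2:4]1`. Three of those atoms are the nitrogens of `[N-:6]=[N+:2]=[N:7]c1ccccc1Cl`: N7, which carries the chlorophenyl group, then the middle nitrogen N2, then the terminal N6. The other two are C3 and C4 of `[CH2:4]=[CH:3]C(=O)C(F)(F)F`, with C3 carrying the carbonyl group and its trifluoromethyl group, and C4 standing as the methylene end. The step drawn here, read from left to right, is a 1,3-dipolar cycloaddition of an azide to an alkene. Reading across the arrow to `O=C([C@H:3]1[CH2:4][N:6]=[N:2][N:7]1c1ccccc1Cl)C(F)(F)F`, two bonds form, N7-C3 and N6-C4. C3-C4 drops to a single bond, and N7-N2 drops to a single bond. At the saddle point the carbonyl group on C3 is s-trans.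

The saddle point and the minima on both sides were optimised at B3LYP-D3(BJ)/def2-SVP; each other level named below is a single point on those geometries. Two questions stay open. How high is the barrier to bringing N7 onto C3 and N6 onto C4, and how far does that number differ from one level to another? And what reaction energy separates the two sides at each level? Unless something else is named, an energy here is an electronic energy at B3LYP-D3(BJ)/def2-SVP in the gas phase and a barrier is counted from the separated molecules.

The shifts come in turn, beginning with another basis set on the geometry's own functional. Set against B3LYP-D3(BJ)/def2-SVP, B3LYP-D3(BJ)/6-31G(d)//B3LYP-D3(BJ)/def2-SVP lowers the barrier, counted from the separated molecules, by 2.1 kcal/mol; both barriers are in electronic energy in the gas phase. Next stands a different functional with its own basis set. Set against B3LYP-D3(BJ)/def2-SVP, PBE0-D3(BJ)/def2-TZVP//B3LYP-D3(BJ)/def2-SVP raises the barrier, counted from the separated molecules, by 3.2 kcal/mol; both barriers are in electronic energy in the gas phase. A further functional comes with two basis sets. Set against B3LYP-D3(BJ)/def2-SVP, M06-2X/6-31G(d)//B3LYP-D3(BJ)/def2-SVP raises the barrier, counted from the separated molecules, by 3.3 kcal/mol; both barriers are in electronic energy in the gas phase. With the second of these basis sets, set against B3LYP-D3(BJ)/def2-SVP, M06-2X/6-311+G(d,p)//B3LYP-D3(BJ)/def2-SVP raises the barrier, counted from the separated molecules, by 5.1 kcal/mol; both barriers are in electronic energy in the gas phase. One functional remains. Set against B3LYP-D3(BJ)/def2-SVP, ωB97X-D/6-311+G(d,p)//B3LYP-D3(BJ)/def2-SVP raises the barrier, counted from the separated molecules, by 6.1 kcal/mol; both barriers are in electronic energy in the gas phase.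

What, then, are the barriers themselves? The reference value is an 8.2 kcal/mol barrier at B3LYP-D3(BJ)/def2-SVP in the gas phase, in electronic energy, above the separated molecules. In the same order of levels, the calculation arrives at a 6.1 kcal/mol barrier at B3LYP-D3(BJ)/6-31G(d)//B3LYP-D3(BJ)/def2-SVP in the gas phase, in electronic energy, above the separated molecules. Next comes an 11.4 kcal/mol barrier at PBE0-D3(BJ)/def2-TZVP//B3LYP-D3(BJ)/def2-SVP in the gas phase, in electronic energy, above the separated molecules. Then stands an 11.5 kcal/mol barrier at M06-2X/6-31G(d)//B3LYP-D3(BJ)/def2-SVP in the gas phase, in electronic energy, above the separated molecules, beside a 13.3 kcal/mol barrier at M06-2X/6-311+G(d,p)//B3LYP-D3(BJ)/def2-SVP in the gas phase, in electronic energy, above the separated molecules. The series closes with a 14.3 kcal/mol barrier at ωB97X-D/6-311+G(d,p)//B3LYP-D3(BJ)/def2-SVP in the gas phase, in electronic energy, above the separated molecules.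

Now the step as a whole, from the two separate molecules to the ring of `O=C([C@H]1CN=NN1c1ccccc1Cl)C(F)(F)F`. The reference here is a reaction energy of -24.9 kcal/mol at B3LYP-D3(BJ)/def2-SVP in the gas phase, in electronic energy, between the separate, relaxed molecules of the two sides. The levels then take their turn as before, opening with a reaction energy of -26.4 kcal/mol at B3LYP-D3(BJ)/6-31G(d)//B3LYP-D3(BJ)/def2-SVP in the gas phase, in electronic energy, between the separate, relaxed molecules of the two sides. Next comes a reaction energy of -27.0 kcal/mol at PBE0-D3(BJ)/def2-TZVP//B3LYP-D3(BJ)/def2-SVP in the gas phase, in electronic energy, between the separate, relaxed molecules of the two sides. Then stands a reaction energy of -31.6 kcal/mol at M06-2X/6-31G(d)//B3LYP-D3(BJ)/def2-SVP in the gas phase, in electronic energy, between the separate, relaxed molecules of the two sides, beside a reaction energy of -28.2 kcal/mol at M06-2X/6-311+G(d,p)//B3LYP-D3(BJ)/def2-SVP in the gas phase, in electronic energy, between the separate, relaxed molecules of the two sides. The series closes with a reaction energy of -27.5 kcal/mol at ωB97X-D/6-311+G(d,p)//B3LYP-D3(BJ)/def2-SVP in the gas phase, in electronic energy, between the separate, relaxed molecules of the two sides.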